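Start with the ring. The reactant `O=[S:4]1(=O)[CH2:5][CH:9]=[CH:1][C@@H:8]1C1CC1` is a five-membered ring with sulfur as one of its members. S4 carries two oxygens and is bonded to two carbons. C5 is a plain methylene. C8 bears one hydrogen and a cyclopropyl group, and it is a stereocentre. C9 and C1 sit between them, joined by the ring's double bond, with C9 next to C5 and C1 next to C8. The cyclopropyl group stands on a carbon bonded to sulfur, right beside the alkene.

Which bonds have to change? Sulfur leaves as `O=[S:4]=O`. For that, C5-S4 breaks and C8-S4 breaks. What remains is a four-carbon chain with the cyclopropyl group at one end. C5-C9 rises to a double bond, C1-C8 rises to a double bond, and C9-C1 drops to a single bond. With labels, the whole thing reads `O=[S:4]1(=O)[CH2:5][CH:9]=[CH:1][C@@H:8]1C1CC1>>O=[S:4]=O.C1CC1/[CH:8]=[CH:1]/[CH:9]=[CH2:5]`. Both paths share this list of changes. They go by different names, set by the geometry at C1-C8: one path ends in the E-alkene `C=C/C=C/C1CC1`, the other in the Z-alkene `C=C/C=C\C1CC1`.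

From the structures alone, what would tell the two apart? The forecaster reasoned that the answer would lie in which way the cyclopropyl group on C8 would rotate as the ring unfolded. Outward rotation should give the E-alkene. Inward rotation should give the Z-alkene. The forecaster thought that inward rotation would push the group toward the hydrogens on C5 while the sulfur fragment was still partly attached. Outward rotation should leave the group in open space and should let the diene extend. The forecaster judged that the group's conjugative ability would be too small to offset that penalty. The forecaster expected that the E-alkene path would have the lower barrier. It guessed a figure for the gap as well.

Barriers are counted from the reactant at its lowest located minimum; unless something else is named they are given in electronic energy, in the gas phase, at ωB97M-V/def2-TZVP//B3LYP-D3(BJ)/def2-SVP. On the two barriers, the blind forecast that the E-alkene path would have the lower barrier holds: the barrier in electronic energy above the reactant at its lowest located minimum at ωB97M-V/def2-TZVP//B3LYP-D3(BJ)/def2-SVP in the gas phase on the E-alkene path, 30.5 kcal/mol, is lower than that on the Z-alkene path, 36.0 kcal/mol. The blind forecast of 3.0 kcal/mol for the gap by which the E-alkene path would lie below the other, both barriers taken in electronic energy above the reactant at its lowest located minimum at ωB97M-V/def2-TZVP//B3LYP-D3(BJ)/def2-SVP in the gas phase, came out 2.5 kcal/mol too small.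

The E-alkene path is favoured over the Z-alkene path, of the paths computed. In numbers, the barrier in electronic energy above the reactant at its lowest located minimum at ωB97M-V/def2-TZVP//B3LYP-D3(BJ)/def2-SVP in the gas phase of the E-alkene path lies 5.5 kcal/mol below that of the Z-alkene path.

What about the two ends of each reaction, the ring on one side and the separated molecules on the other? The reaction energy in electronic energy between the separate, relaxed molecules of the two sides at ωB97M-V/def2-TZVP//B3LYP-D3(BJ)/def2-SVP in the gas phase on the Z-alkene path, 16.9 kcal/mol, is higher than that on the E-alkene path, 15.8 kcal/mol.

Now the saddle points themselves. On the drawn structures, the two products differ in E or Z geometry at C1-C8. A note on terms: the bond orders are of Wiberg's kind, in the IAO basis and the charges are IAO charges, at B3LYP-D3(BJ)/def2-SVP. The two paths are about the same in the mean share of their change in bond order that the two breaking bonds have made, the charge on C5, the charge on C8, the charge on S4 and the synchronicity, all at the transition state. Their position along the path belongs in these notes too: the transition state is central in both paths.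

Last pair for these notes, from the method behind the geometries: the barrier in electronic energy above the reactant at its lowest located minimum at B3LYP-D3(BJ)/def2-SVP in the gas phase on the Z-alkene path, 21.5 kcal/mol, is higher than that on the E-alkene path, 17.2 kcal/mol.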